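`CC[C:7]#[N+:4][N-:2]C.CC[C:3](C)=[CH2:1]`

What does an acetyl group on C3, in place of an ethyl group, do to the barrier of this ring formation? The ethyl member is drawn as `CC[C:7]#[N+:4][N-:2]C.CC[C:3](C)=[CH2:1]>>CC[C:7]1=[N:4][N:2](C)[C@:3](C)(CC)[CH2:1]1`. The acetyl member keeps the partner `CC[C:7]#[N+:4][N-:2]C` and takes `[CH2:1]=[C:3](C)C(C)=O` as the other molecule, with the acetyl group where the ethyl group stood. Two bonds form, C7-C1 and N2-C3, and the ring that closes holds five atoms. The varied group stands directly on C3, an atom that gains a bond. C1, joined to C3 by the double bond, is the atom that gains the other new bond.

Before any number, what has to be known? Does the barrier respond to this change at all, and in which sense? Has N2-C3, the bond at the atom carrying the group, come the same distance in each member? Do the charges on the reacting atoms differ? And where does each member end?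

The energies need their footing: the setting, unless another is named: electronic energy, ωB97M-V/def2-TZVP//B3LYP-D3(BJ)/def2-SVP, the gas phase; a barrier is measured from the separated molecules. In the calculation, going from the acetyl member to the ethyl member raises the barrier in electronic energy above the separated molecules at ωB97M-V/def2-TZVP//B3LYP-D3(BJ)/def2-SVP in the gas phase by 6.6 kcal/mol, from 0.3 kcal/mol to 6.9 kcal/mol.

A sceptic next asks what each transition state looks like. Bond orders are Wiberg bond orders in the IAO basis and charges are IAO charges, at B3LYP-D3(BJ)/def2-SVP. In both members the reacting atoms form a ring of five atoms, and the transition state is early in both members. How far has the bond at the carrying atom come? N2-C3 has covered 18% of the way to its product bond order at the transition state of the ethyl member, and N2-C3 has covered 13% of the way to its product bond order at the transition state of the acetyl member.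

And C7-C1, the bond at the other end of the double bond C1-C3? The two members are about the same in the share of its change in bond order that C7-C1 has made and the charge on C7, all at the transition state.

What charge does the atom carrying the group hold? The charge on C3 at the transition state of the acetyl member, -0.03 e, is more negative than that at the transition state of the ethyl member, 0.04 e. Its partner in the new bond and its neighbour across the double bond still have to be checked: the charge on N2 at the transition state of the ethyl member, -0.25 e, is more negative than that at the transition state of the acetyl member, -0.21 e, and the charge on C1 at the transition state of the ethyl member, -0.33 e, is more negative than that at the transition state of the acetyl member, -0.29 e.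

Where does each member end once the ring is closed? The ethyl member comes to a reaction energy of -70.4 kcal/mol in electronic energy between the separate, relaxed molecules of the two sides at ωB97M-V/def2-TZVP//B3LYP-D3(BJ)/def2-SVP in the gas phase for the ethyl member. The acetyl member comes to a reaction energy of -69.4 kcal/mol in electronic energy between the separate, relaxed molecules of the two sides at ωB97M-V/def2-TZVP//B3LYP-D3(BJ)/def2-SVP in the gas phase for the acetyl member.

One question remains: how do the two barriers stand at the level that produced the geometries? The barrier in electronic energy above the separated molecules at B3LYP-D3(BJ)/def2-SVP in the gas phase for the acetyl member, -4.4 kcal/mol, is lower than that for the ethyl member, 3.0 kcal/mol.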